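What could the forecaster see, and what not? It had the drawn structures, the bonds that change, the level and the medium. It had no number from the calculation.

What do the structures show? The reactant is `C[NH:2][CH2:3][O:8][CH2:1]C`. In it a methylene carbon, C3, sits between the nitrogen N2 and the oxygen O8, and O8 carries an ethyl group through C1. The products are `[O:8]=[CH2:3]` and `C[NH:2][CH2:1]C`. Between the two pictures C1-N2 forms, C1-O8 breaks and C3-N2 breaks. C3-O8 rises to a double bond. The four reacting atoms form a ring of four at the transition state.

How did the forecaster reason toward a barrier? The forecaster reasoned that a saturated carbon held between two heteroatoms in a four-membered ring would be an unfavourable arrangement. It reasoned that the ring should forbid a backside approach at the migrating carbon. The nitrogen lone pair and the methyl group on nitrogen were expected to help only slightly. A high barrier was therefore expected.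

Where did it place the transition state? The forecaster judged that the trade of bonds should release little energy. It concluded that the transition state should be central. Both breaking bonds were expected to be stretched substantially, with the ethyl carbon pictured between the two heteroatoms.

What does the saddle point look like in the calculation? Its geometry has C1-N2 at 2.16 Å and C1-O8 at 2.20 Å and C3-N2 at 1.49 Å at the transition state.

How far has each bond come? Here by bond order is meant the Wiberg bond order in the IAO basis, by charge the IAO charge, at B3LYP-D3(BJ)/def2-SVP on the data set's geometries. On the two bonds at the ethyl carbon: C1-O8 stands at 59% of its change in bond order at the transition state, and C1-N2 stands at 40% of its change in bond order. On the bond that holds the formaldehyde carbon to nitrogen: C3-N2 stands at 11% of its change in bond order. The calculation also gives C3-O8 with a bond order of 1.16. Over the set, on average the three forming and breaking bonds stand at 36% of their change in bond order.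

How high is the barrier? For the energies, the level is B3LYP-D3/TZVP in the gas phase and the energies are given in electronic energy, unless something else is named; a barrier is counted from the reactant as the data set optimised it on its own. The energies are the RGD1 data set's own, at B3LYP-D3/TZVP; the set assigned the saddle point to this reaction with a trained classifier and reports no path followed from it at a DFT level; bond orders and charges are ours, at B3LYP-D3(BJ)/def2-SVP on the data set's geometries. The calculation gives a barrier of 67.2 kcal/mol in electronic energy at B3LYP-D3/TZVP in the gas phase (above the reactant as the data set optimised it on its own). For the change between the two sides it gives a reaction energy of 14.4 kcal/mol in electronic energy at B3LYP-D3/TZVP in the gas phase (between the molecules of the two sides, each as the data set optimised it on its own). At this level the calculation thus puts the step uphill, less favourable than the forecaster's guess that little energy would be released. For the back reaction it gives a reverse barrier of 52.8 kcal/mol in electronic energy at B3LYP-D3/TZVP in the gas phase (above the separate products, each as the data set optimised it on its own).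

What became of the guesses? On the height: the blind forecast of 58.0 kcal/mol for the barrier in electronic energy at B3LYP-D3/TZVP in the gas phase (above the reactant as the data set optimised it on its own) came out 9.2 kcal/mol too low. On the bond from the ethyl carbon to oxygen: the blind forecast of 2.05 Å for C1-O8 at the transition state came out 0.15 Å too short, which counts as a hit. On the bond from the methylene carbon to nitrogen: the forecast of 1.90 Å for C3-N2 came out 0.41 Å too long. On the look of the saddle point: the blind forecast that the transition state would be central does not hold: the transition state is early.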